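The 4-nitrophenyl member: `C[C@@H:7](c1ccc([N+](=O)[O-])cc1)[CH2:4][O:2][CH:3]=[O:9]>>C[C:7](c1ccc([N+](=O)[O-])cc1)=[CH2:4].[O:2]=[CH:3][OH:9]`. The phenyl member: `C[C@H:7](c1ccccc1)[CH2:4][O:2][CH:3]=[O:9]>>C[C:7](c1ccccc1)=[CH2:4].[O:2]=[CH:3][OH:9]`.

Read from left to right, both reactions drawn here are of one class: each is an ester pyrolysis (syn elimination of an acid from a carboxylic or carbonic ester).

The single change: the 4-nitrophenyl member has a nitro group at the para position of its ring, and the phenyl member has a hydrogen on that ring carbon. Atom labels mean the same thing in both drawings, so one account of the bonds covers the pair.

Each reactant is a formate ester. C3 is the formyl carbon, double-bonded to O9 and single-bonded to O2. O2 is bonded to the methylene carbon C4, and C4 is bonded to C7. C7 carries a methyl group, the aryl ring and H7.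

One bond forms and two break: H7-O9 forms, H7-C7 breaks and C4-O2 breaks. So H7 passes from C7 to the carbonyl oxygen O9. C7-C4 rises to a double bond, O2-C3 rises to a double bond, and C3-O9 drops to a single bond. At the transition state the reacting atoms C7, H7, O9, C3, O2 and C4 form a ring of six atoms.

Now the position of the change. The aryl ring stands directly on C7, an atom that gives up H7. The nitro group stands on the para carbon of that ring, outside the six reacting atoms and bonded to none of them.

Each member gives formic acid, built from C3, O2, O9 and H7. The other product is an alkene, with C4 as a terminal methylene on C7, and C7 still bears its methyl group and aryl ring.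

One set of geometries, from B3LYP-D3(BJ)/def2-SVP, serves both levels; gaps of 1.0 kcal/mol or less are left uncalled; a barrier means, for both members, the height above the reactant at its lowest located minimum; all barriers here are electronic energies in the gas phase. At M06-2X/def2-TZVP, the 4-nitrophenyl member has a barrier of 52.2 kcal/mol and the phenyl member one of 53.5 kcal/mol, a gap of 1.3 kcal/mol with the 4-nitrophenyl member as the lower. At ωB97M-V/def2-TZVP the barrier is 51.0 kcal/mol for the 4-nitrophenyl member and 51.9 kcal/mol for the phenyl member; with 0.9 kcal/mol between the two, the barriers are too close to call. With the change of level the 4-nitrophenyl member's barrier moves by -1.2 kcal/mol and the phenyl member's by -1.6 kcal/mol: the gap (the phenyl member's barrier less the 4-nitrophenyl member's) goes from +1.3 kcal/mol to +0.9 kcal/mol and so moves by 0.4 kcal/mol. With 192 pairs of 211 reactions of this class counted, a gap moves by 0.3 kcal/mol in the median where a barrier moves by 2.5 kcal/mol (sizes alone), and by 0.9 kcal/mol or less in eight pairs of ten; 129 of the pairs have a gap that is called at M06-2X/def2-TZVP: at ωB97M-V/def2-TZVP the order is kept in 126 of these, turned round in none and too close to call in 3; this pair is one of those counted. With a further pair of the class in view, the gap at M06-2X/def2-TZVP carries over to ωB97M-V/def2-TZVP as it is, within 0.9 kcal/mol in eight cases of ten; the barriers themselves move at least twice as far: 2.5 kcal/mol in the median against 0.3 kcal/mol; these numbers are on the change of level alone, not on how true either level is. This pair's own move of the gap, 0.4 kcal/mol, lies within the 0.9 kcal/mol that covers eight cases of ten; the 4-nitrophenyl member has the lower barrier at M06-2X/def2-TZVP; at ωB97M-V/def2-TZVP the two are too close to call.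

How often such an estimate holds was counted on some computed cases of the class; for further cases it may hold less often.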